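Look at the step as drawn: `FC(F)(F)[C:5](=[CH2:2])[CH2:7][N:9]=[N+:8]=[N-:1]>>FC(F)(F)[C:5]([CH2:2][N:1]=[N+:8]=[N-:9])=[CH2:7]`. C5 carries the trifluoromethyl group, and it stands between the two carbons that react: C2, a methylene end joined to C5 by a double bond, and C7, a methylene group that holds the azide through N9. The step drawn here, read from left to right, is a [3,3]-sigmatropic shift of an allylic azide (Winstein rearrangement). The molecules on the two sides of this step are the same, though atoms have changed places: the step is degenerate.

What has to happen? Read the two sides and you see that N1-C2 forms and N9-C7 breaks. In the same step C7-C5 rises to a double bond and C5-C2 drops to a single bond. The chain N9, N8, N1 is drawn alike on both sides, with its ends swapped. What do you ask now? How long are the two reacting bonds at the saddle point, how far has each come, and where on the path does that point lie?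

Start with the lengths. The optimised structure has N1-C2 at 2.05 Å and N9-C7 at 2.05 Å at the transition state. Now the bond orders. Charges are IAO charges and bond orders are Wiberg bond orders in the IAO basis, at B3LYP-D3(BJ)/def2-SVP. You find N1-C2 with a bond order of 0.40 at the transition state and N9-C7 with a bond order of 0.39. And the carbon framework? It has C7-C5 with a bond order of 1.43 and C5-C2 with a bond order of 1.43. In the azide chain you read N8-N1 with a bond order of 1.89 and N9-N8 with a bond order of 1.90.

How far has each reacting bond come? N1-C2 has made 41% of its change in bond order, and N9-C7 has made 59% of its change in bond order. On average the two forming and breaking bonds stand at 50% of their change in bond order. Where does that place the saddle point? The saddle point is central, and the path has a single stage.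

Now, how high is the climb? Here the level is ωB97M-V/def2-TZVP//B3LYP-D3(BJ)/def2-SVP in the gas phase, energies are told in electronic energy and a barrier is measured from the minimum at the reactant end of the path, save where something else is named. The calculation gives a 27.6 kcal/mol barrier in electronic energy above the minimum at the reactant end of the path at ωB97M-V/def2-TZVP//B3LYP-D3(BJ)/def2-SVP in the gas phase. And where does the step end? The two ends of the path are separated by a reaction energy that comes to 0.0 kcal/mol in electronic energy between the minima at the two ends of the path at ωB97M-V/def2-TZVP//B3LYP-D3(BJ)/def2-SVP in the gas phase.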